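Start with what sits on the reacting atoms. The amine `C[N:3](C)[CH3:7]` carries three methyl groups on N3, and C7 is one of them. The allene `C=[C:6]=[CH:4]N` has an amino group on its end carbon C4, next to the central carbon C6, which is doubly bonded on its other side to a methylene end. In the product `C=[C:6]([CH3:7])[CH:4](N)[N:3](C)C` the nitrogen N3, still holding its two other methyl groups, is attached to C4, and the methyl carbon C7 is attached to C6. So N3-C4 forms, C7-C6 forms, and C7-N3 breaks. C4-C6, drawn double in the allene, drops to a single bond. The four reacting atoms N3, C4, C6 and C7 make up a ring of four atoms at the transition state.

From the structures alone, a forecaster expected the two halves of this exchange to run apart in time, in two stages. The forecaster reasoned that the amino group on C4 would make C6 the nucleophilic carbon. It reasoned that C7 would be the only electrophilic centre on offer. The forecaster judged the handing over of the methyl group to be the hard part, since a neutral amine should leave poorly and C6 should attack only weakly. It thought that C7-C6 would change before C7-N3, because the nucleophile should have to commit before the leaving group lets go. The forecaster pictured the methyl transfer as roughly midway at the top, so the transition state should be central. A costly climb was expected for two neutral partners.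

Now to the computed path, with two conventions set down. On energies: unless something else is named, an energy here is an electronic energy at B3LYP-D3(BJ)/def2-SVP in the gas phase, and a barrier is counted from the complex of the two partners. On the bonds: bond orders are Wiberg bond orders in the IAO basis and charges are IAO charges.

The place to look near the reactant end is the contact between the amine nitrogen and the allene end carbon, with the methyl group still on its nitrogen: 25% into the stretch of the path in which the bonds change, the electronic energy at B3LYP-D3(BJ)/def2-SVP in the gas phase stands at 38.7 kcal/mol above the complex of the two partners; C7-C6 is 2.80 Å long (bond order 0.02), N3-C4 is 1.85 Å long (0.52), C7-N3 is 1.47 Å long (0.98). As for the sequence of nitrogen attack and methyl arrival, along the path N3-C4 changes before C7-C6. The same question can be put for the bond that has to be given up, and there along the path C7-N3 lags behind N3-C4.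

Where does the top of the climb lie? In the calculation the transition state comes at 68% of the stretch of the path in which the bonds change. The methyl carbon is what to watch next, between the nitrogen that it leaves and the carbon that receives it. Just beyond the top, 74% into the stretch of the path in which the bonds change, the electronic energy at B3LYP-D3(BJ)/def2-SVP in the gas phase stands at 68.2 kcal/mol above the complex of the two partners; C7-C6 is 2.34 Å long (bond order 0.56), N3-C4 is 1.48 Å long (0.92), C7-N3 is 2.10 Å long (0.33).

For the height of the climb the path shows a 70.0 kcal/mol barrier in electronic energy above the complex of the two partners at B3LYP-D3(BJ)/def2-SVP in the gas phase. A single-point check on the same geometries returns a 71.1 kcal/mol barrier in electronic energy above the complex of the two partners at ωB97M-V/def2-TZVP//B3LYP-D3(BJ)/def2-SVP in the gas phase.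

That leaves the forecast. On the height: the blind forecast of 50.0 kcal/mol for the barrier in electronic energy above the complex of the two partners at B3LYP-D3(BJ)/def2-SVP in the gas phase was 20.0 kcal/mol too low. The blind forecast that the path would run in two stages holds: the path runs in two stages through a single transition state, with no minimum between them. Concerning the place of the saddle point, the forecast that the transition state would be central does not hold: judged by how far the bond changes have come, the transition state is late. For the two bonds at the methyl carbon, the forecast that C7-C6 would change before C7-N3 along the path has the numbers leaning against it: the bond orders just beyond the top put C7-N3 ahead, though the lead is not wide enough on every measure for a firm call.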